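Which bonds have to be made and broken in `[CH3:3][OH:6].COC(C[CH:5]=[O:9])OC>>[CH2:3]=[O:6].COC(C[CH2:5][OH:9])OC`?

As drawn, from left to right, this step is an uncatalysed transfer of two hydrogens from an alcohol to a carbonyl group.

H3-C5 and H6-O9 form, while H3-C3 and O6-H6 break. C3-O6 rises to a double bond, and C5-O9 drops to a single bond.

The alcohol is methanol, `[CH3:3][OH:6]`. Its heavy atoms are the pair C3 and O6. C3 bears three hydrogens, of which H3 is the one that is lost, and O6 bears H6 as its single hydrogen. The two hydrogens in question stand on adjacent atoms of the same molecule, one on carbon and one on oxygen.

The carbonyl partner is the aldehyde `COC(C[CH:5]=[O:9])OC`. C5 is the aldehyde carbon: it bears O9 through a double bond, one hydrogen, and a methylene group. That methylene group joins C5 to an acetal carbon, which bears one hydrogen and two methoxy groups and ends a chain of three carbons. Of the three oxygen atoms in this molecule, O9 is the one that reacts; the two methoxy groups and the carbon-carbon bonds of the chain stand as drawn on both sides of the arrow. Neither reactant carries a formal charge, and neither contains a ring.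

Six atoms take part: C3, O6, H3, H6, C5 and O9. The hydrogen taken from carbon ends on carbon, and the hydrogen taken from oxygen ends on oxygen.

New in the products are the double bond of formaldehyde, `[CH2:3]=[O:6]`, whose C3 now bears two hydrogens and whose O6 bears none, and the hydroxyl group of `COC(C[CH2:5][OH:9])OC`, an alcohol whose C5 now bears two hydrogens, the former H3 among them, and whose O9 bears the former H6.

Counted from the separated molecules; in this class two molecules meet at the saddle point; all at B3LYP-D3(BJ)/def2-SVP, geometries and harmonic frequencies too, as ideal gases at 298.15 K and 1 atm each. From electronic to Gibbs free energy a barrier adds three changes: zero-point energy, thermal enthalpy, and entropy times minus the temperature. A correction of +10.7 kcal/mol leads from 18.5 kcal/mol in electronic energy to 29.2 kcal/mol in free energy. Two molecules become one unit at the saddle point, so free motion turns into vibration: the entropy term alone comes to +13.8 kcal/mol. 91 reactions counted for the class: a median correction of +9.7 kcal/mol, four in five between +8.9 kcal/mol and +10.4 kcal/mol; here it lies over that range. What to try on a further reaction of the class: add 9.7 kcal/mol, allow a margin of 0.8 kcal/mol; at least four cases in five stayed inside that. This reaction's own sum, 28.2 kcal/mol, misses the computed 29.2 kcal/mol by 1.0 kcal/mol: outside the margin.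

How often such an estimate holds was counted on some computed cases of the class; for further cases it may hold less often.

On the same geometries the more reliable ωB97M-V/def2-TZVP gives this step an electronic barrier of 28.8 kcal/mol.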